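`C[C:7]([CH3:2])=[C:5](C(F)(F)F)[CH:6]=[O:3]`

The bond to be made is H2-O3 and the bond to be broken is H2-C2, in the reaction `C[C:7]([CH3:2])=[C:5](C(F)(F)F)[CH:6]=[O:3]>>C[C:7](=[CH2:2])/[C:5](C(F)(F)F)=[CH:6]\[OH:3]`. As drawn, from left to right, this step is a [1,5] sigmatropic shift of hydrogen from a methyl group, cis to the carbonyl group, to the oxygen of an enone or enal, giving a dienol. The reactant `C[C:7]([CH3:2])=[C:5]([CH:6]=[O:3])C(F)(F)F` is an enal whose carbon-carbon double bond, C7-C5, carries no hydrogen. C7 bears two methyl groups, and one of them, C2, holds H2 among its three hydrogens. C5 bears the trifluoromethyl group and the formyl carbon C6, which has one hydrogen and a double bond to the carbonyl oxygen O3. The single bond C5-C6 joins the two double bonds, and the chain from C2 to O3 runs through C7, C5 and C6, five heavy atoms in all. In the dienol `[CH2:2]=[C:7](C)/[C:5](=[CH:6]\[OH:3])C(F)(F)F`, O3 bears the former H2 as a hydroxyl group and C2 is a methylene end with two hydrogens. C2-C7 rises to a double bond, and C5-C6 rises to a double bond. C7-C5 drops to a single bond, and C6-O3 drops to a single bond. B3LYP-D3(BJ)/def2-SVP, gas phase, for energies, geometries and harmonic frequencies alike; in this class one molecule passes through the saddle point, and both barriers count from the reactant at its lowest located minimum. Zero-point energy is what a molecule's vibrations keep at absolute zero; a barrier takes in its change from starting point to saddle point. A barrier of 21.1 kcal/mol with zero-point energy stands beside this step's electronic barrier of 23.7 kcal/mol: the correction is -2.6 kcal/mol. Over 225 counted steps of the class: a median correction of -2.6 kcal/mol, -2.8 kcal/mol to -2.5 kcal/mol for four in five; this step's correction lies inside that range. The electronic barrier of a further step, lowered by 2.6 kcal/mol, estimates the barrier with zero-point energy; the margin, 0.2 kcal/mol, was enough for at least four in five counted steps. Here: 21.1 kcal/mol with the median correction, 21.1 kcal/mol by the calculation: 0.0 kcal/mol apart, inside the margin.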